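`C[C:5]1=[C:4]([CH:8]=[O:2])[N:1]1[C:9]#N`

Two bonds carry this step: O2-C9 forms and N1-C9 breaks, so the cyano group travels from the ring nitrogen to the aldehyde oxygen. In the reactant `C[C:5]1=[C:4]([CH:8]=[O:2])[N:1]1[C:9]#N` the three-membered ring is made of N1, C4 and C5; N1 bears the cyano carbon C9, C4 bears the formyl group built from C8 and O2, and C5 bears a methyl group. In the product `C[C:5]1=[N:1][C:4]/1=[CH:8]\[O:2][C:9]#N` the ring is still there, and the double bonds have moved round it. C5-N1 rises to a double bond, while C5-C4 drops to a single bond. C4-C8 rises to a double bond outside the ring, and C8-O2 drops to a single bond, with O2 now holding C9. The whole change reads `C[C:5]1=[C:4]([CH:8]=[O:2])[N:1]1[C:9]#N>>C[C:5]1=[N:1][C:4]/1=[CH:8]\[O:2][C:9]#N`.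

The saddle point and the minima on both sides of it were optimised at B3LYP-D3(BJ)/def2-SVP; each further level is a single point on these structures. How high is the barrier for handing C9 from N1 to O2, and how far does that number depend on the level named with it? As a convention, energies are given in electronic energy at B3LYP-D3(BJ)/def2-SVP in the gas phase, unless something else is named, and a barrier is counted from the minimum at the reactant end of the path.

The shifts come before the barriers themselves. With the dispersion term left out and the basis set kept, going from B3LYP-D3(BJ)/def2-SVP to B3LYP/def2-SVP//B3LYP-D3(BJ)/def2-SVP, in electronic energy in the gas phase, moves the barrier, counted from the minimum at the reactant end of the path, by 0.8 kcal/mol, which counts as about the same. For the next level in the series, going from B3LYP-D3(BJ)/def2-SVP to M06-2X/def2-TZVP//B3LYP-D3(BJ)/def2-SVP, in electronic energy in the gas phase, raises the barrier, counted from the minimum at the reactant end of the path, by 4.3 kcal/mol. For the remaining one, going from B3LYP-D3(BJ)/def2-SVP to ωB97M-V/def2-TZVP//B3LYP-D3(BJ)/def2-SVP, in electronic energy in the gas phase, raises the barrier, counted from the minimum at the reactant end of the path, by 4.0 kcal/mol.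

Set side by side in that order of levels, the barrier in electronic energy above the minimum at the reactant end of the path in the gas phase, always with the saddle point and the minima on both sides as optimised at B3LYP-D3(BJ)/def2-SVP, comes to 53.5 kcal/mol at B3LYP-D3(BJ)/def2-SVP, 54.3 kcal/mol at B3LYP/def2-SVP, 57.8 kcal/mol at M06-2X/def2-TZVP and 57.4 kcal/mol at ωB97M-V/def2-TZVP.

What does each level give for the energy between the two minima? At the geometry's own level the step has a -3.2 kcal/mol reaction energy in electronic energy between the minima at the two ends of the path at B3LYP-D3(BJ)/def2-SVP in the gas phase. The single points yield a -3.5 kcal/mol reaction energy in electronic energy between the minima at the two ends of the path at B3LYP/def2-SVP//B3LYP-D3(BJ)/def2-SVP in the gas phase. Next stands a -5.9 kcal/mol reaction energy in electronic energy between the minima at the two ends of the path at M06-2X/def2-TZVP//B3LYP-D3(BJ)/def2-SVP in the gas phase. The series closes with a -3.6 kcal/mol reaction energy in electronic energy between the minima at the two ends of the path at ωB97M-V/def2-TZVP//B3LYP-D3(BJ)/def2-SVP in the gas phase.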